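`[N-:8]=[N+:7]=[O:3].COC(=O)[C:1](OC(C)=O)=[CH2:2]`

How high is the barrier when nitrous oxide adds across this alkene, and how much does that number differ from one calculation to another?

Begin with the ring of five reacting atoms at the saddle point: C1, C2, O3, N7 and N8, in the reaction `[N-:8]=[N+:7]=[O:3].COC(=O)[C:1](OC(C)=O)=[CH2:2]>>COC(=O)[C@@:1]1(OC(C)=O)[N:8]=[N:7][O:3][CH2:2]1`. Take the two partners one at a time. Nitrous oxide, `[N-:8]=[N+:7]=[O:3]`, is a chain of three atoms, N8, N7 and O3, with the formal plus charge on the middle atom N7 and the formal minus charge on the terminal atom N8. O3 and N8 are the two ends of that chain, and each of them gains a new bond in this step. The alkene, `[CH2:2]=[C:1](OC(C)=O)C(=O)OC`, has its double bond between C1 and C2. C2 is a plain methylene end. C1 bears two groups, a methyl ester group and an acetoxy group joined through its oxygen, and it carries no hydrogen.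

Now read across the arrow to `COC(=O)[C@:1]1(OC(C)=O)[CH2:2][O:3][N:7]=[N:8]1`. O3 is bonded to C2 and N8 is bonded to C1, so the chain and the two alkene carbons have closed up. Two bonds form in the same step: O3-C2 forms and N8-C1 forms. C2-C1 drops to a single bond, and O3-N7 drops to a single bond. The five-membered ring as drawn runs from C1 to N8, N7, O3, C2 and back to C1, with a double bond between N8 and N7. C1 is now a ring carbon with four different neighbours: N8, C2, the ester carbon and the acetoxy oxygen. Every atom of both partners ends up in this one ring compound, and the formal charges on N7 and N8 are gone from it as drawn.

No structure was relaxed in a solvent: each number there rests on single points at the gas-phase geometries and is set against the gas phase; energies are electronic, at B3LYP-D3(BJ)/def2-SVP, the barrier counted from the complex of the two partners; 0.5 kcal/mol or less counts as about the same. In the calculation, this step has a barrier of 32.4 kcal/mol in the gas phase. O3-C2 and N8-C1 are the bonds that form at this one saddle point. The conductor-like model lowers the barrier by 0.7 kcal/mol in acetonitrile and lowers it by 0.4 kcal/mol in toluene: the second counts as about the same as in the gas phase. SMD lowers the barrier by 1.2 kcal/mol in acetonitrile and lowers it by 0.6 kcal/mol in toluene. For each solvent the two continuum models, the conductor-like one and SMD, give barriers within 0.5 kcal/mol of each other. By charge is meant the IAO charge. The labelled atoms as drawn are C1 and C2 of the alkene and O3, N7 and N8 of nitrous oxide: O3-C2 and N8-C1 form at them, and C2-C1 and O3-N7 drop to single bonds. The labelled atoms bear 0.32 e less charge, whatever its sign, at the transition state than at the reactant end of the path. Of every 100 steps computed alike whose labelled atoms bear over 0.10 e less charge, signs aside, at the transition state, acetonitrile in the conductor-like model lowers the barrier in 31, leaves it about the same in 36 and raises it in 33: this step is one of the 31 with the lower barrier; in SMD acetonitrile lowers this step's barrier.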